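The reaction is `CO[C@:11]12[CH:10]=[CH:7][C@H:2]([CH2:5][CH2:8]1)[CH:6]=[C:1]2C#N>>CO[c:11]1[cH:10][cH:7][cH:2][cH:6][c:1]1C#N.[CH2:5]=[CH2:8]`, and in its reactant C11 bears a methoxy group and no hydrogen, while C1, bonded to C11, bears a cyano group. The step drawn here, read from left to right, is a retro-Diels-Alder loss of an alkene from a bicyclooctadiene to an arene. The reactant, `CO[C@@:11]12[CH:10]=[CH:7][C@@H:2]([CH:6]=[C:1]1C#N)[CH2:5][CH2:8]2`, has C11 and C2 as its bridgeheads, and C2 carries one hydrogen. Three two-carbon bridges join these atoms: C10-C7 and C6-C1 are drawn as double bonds, and C5-C8 is drawn as a single bond between two methylene carbons. C5 is bonded to C2, and C8 to C11. Both bridgeheads are stereocentres in the reactant, and neither product has a stereocentre. On the product side, C11-C8 and C2-C5 are gone, and no two atoms that were unbonded in the reactant are joined. C5-C8 rises to a double bond, and these two carbons become ethene, `C=C`. The other product, `CO[c:11]1[cH:10][cH:7][cH:2][cH:6][c:1]1C#N`, is a benzene ring made of C11, C10, C7, C2, C6 and C1, with C2 opposite C11. In this arene the methoxy group on C11 and the cyano group on C1 stand on adjacent ring atoms. A reaction energy is the difference between the separate, relaxed molecules of the two sides; the two levels differ in how the energy is computed, not in the structures: the geometries are those of B3LYP-D3(BJ)/def2-SVP; the energies are electronic, in the gas phase. This step's reaction energy is -4.0 kcal/mol at M06-2X/def2-TZVP and -0.9 kcal/mol at ωB97M-V/def2-TZVP; the shift is +3.1 kcal/mol. In this class, with 174 steps counted, the shift has a median of +3.3 kcal/mol, eight of ten from +2.9 kcal/mol to +3.8 kcal/mol; among those counted, this step lies inside that span. As to a further step of the class, its reaction energy at M06-2X/def2-TZVP plus 3.3 kcal/mol stands for the one at ωB97M-V/def2-TZVP, with a margin of 0.5 kcal/mol (how far that span reaches from its median); the margin is on the shift between the two levels alone, not on how accurate either level is. Applied to this step, the rule turns -4.0 kcal/mol into -0.7 kcal/mol (plus 3.3 kcal/mol), where ωB97M-V/def2-TZVP gives -0.9 kcal/mol, 0.2 kcal/mol away, inside the margin; without the median shift the two values lie 3.1 kcal/mol apart.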